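The question is which number is the barrier of this step, and how that number moves with the kind of energy, the level of theory and the medium.

In the step `FC(F)(F)c1ccc(CC[S@@H+:7][SiH2-:2])cc1>>FC(F)(F)c1ccc(CC[S:7][SiH3:2])cc1`, S7 carries a positive formal charge and bears three groups: the hydrogen H7, the silicon Si2 and a chain of two methylene groups that runs to a benzene ring. The trifluoromethyl group stands on the opposite position of that ring. Si2 carries a negative formal charge and bears two hydrogens besides S7, and the two formal charges sit on neighbouring atoms. In the product S7 and Si2 are both uncharged, Si2 bears three hydrogens, and S7 bears the chain and Si2. Reading the two sides against each other, the Si2-H7 bond forms and the S7-H7 bond breaks in the same step, while the ring, the trifluoromethyl group and the chain stay as drawn.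

As drawn, from left to right, this step is a shift of a hydrogen from sulfur to silicon in the Lewis adduct of a silylene with a single thiol molecule, the second half of the insertion into the S-H bond, computed in the gas phase.

Two things are open. How high is the saddle point between the two ends? And how far does that height move when the kind of energy, the level or the medium is changed?

Energies are given in electronic energy at ωB97M-V/def2-TZVP//B3LYP-D3(BJ)/def2-SVP in the gas phase and a barrier is counted from the reactant at its lowest located minimum, unless something else is named. The passage of H7 from S7 to Si2 has a barrier of 20.6 kcal/mol at ωB97M-V/def2-TZVP//B3LYP-D3(BJ)/def2-SVP in the gas phase, in electronic energy, above the reactant at its lowest located minimum.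

Now the kinds of energy, one at a time. With zero-point energy included, the step has a barrier of 18.2 kcal/mol at ωB97M-V/def2-TZVP//B3LYP-D3(BJ)/def2-SVP in the gas phase, in electronic energy with zero-point energy, above the reactant at its lowest located minimum. Enthalpy comes next, and here the step shows a barrier of 18.1 kcal/mol at ωB97M-V/def2-TZVP//B3LYP-D3(BJ)/def2-SVP in the gas phase, in enthalpy, above the reactant at its lowest located minimum. The free energy then gives a barrier of 19.4 kcal/mol at ωB97M-V/def2-TZVP//B3LYP-D3(BJ)/def2-SVP in the gas phase, in free energy (harmonic, 1 atm), above the reactant at its lowest located minimum. The low modes after Grimme give a barrier of 18.8 kcal/mol at ωB97M-V/def2-TZVP//B3LYP-D3(BJ)/def2-SVP in the gas phase, in free energy (low modes after Grimme, 1 atm), above the reactant at its lowest located minimum. A standard state is the reference at which a free energy is quoted, and for a dissolved species it is a fixed concentration. On that footing the harmonic free energy gives a barrier of 19.4 kcal/mol at ωB97M-V/def2-TZVP//B3LYP-D3(BJ)/def2-SVP in the gas phase, in free energy (harmonic, 1 M), above the reactant at its lowest located minimum. The low modes after Grimme give, on the same footing, a barrier of 18.8 kcal/mol at ωB97M-V/def2-TZVP//B3LYP-D3(BJ)/def2-SVP in the gas phase, in free energy (low modes after Grimme, 1 M), above the reactant at its lowest located minimum.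

What do other levels make of the same geometries? With the saddle point and the minima on both sides kept as optimised at B3LYP-D3(BJ)/def2-SVP, the barrier in electronic energy above the reactant at its lowest located minimum in the gas phase comes to 16.9 kcal/mol at B3LYP-D3(BJ)/def2-SVP, 18.4 kcal/mol at M06-2X/6-311+G(d,p), 16.6 kcal/mol at PBE0-D3(BJ)/def2-SVP, 19.8 kcal/mol at ωB97X-D/def2-TZVP and 20.6 kcal/mol at ωB97M-V/def2-TZVP. Taken against the geometry's own level, from B3LYP-D3(BJ)/def2-SVP to M06-2X/6-311+G(d,p)//B3LYP-D3(BJ)/def2-SVP the barrier, counted from the reactant at its lowest located minimum, rises by 1.5 kcal/mol; both barriers are in electronic energy in the gas phase. In the second comparison, from B3LYP-D3(BJ)/def2-SVP to PBE0-D3(BJ)/def2-SVP//B3LYP-D3(BJ)/def2-SVP the barrier, counted from the reactant at its lowest located minimum, moves by 0.3 kcal/mol: the two values count as about the same; both barriers are in electronic energy in the gas phase. In the third, from B3LYP-D3(BJ)/def2-SVP to ωB97X-D/def2-TZVP//B3LYP-D3(BJ)/def2-SVP the barrier, counted from the reactant at its lowest located minimum, rises by 2.9 kcal/mol; both barriers are in electronic energy in the gas phase.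

The last variable is the medium. The barrier, counted from the reactant at its lowest located minimum, rises by 1.8 kcal/mol on the way from the gas phase into a conductor-like polarizable continuum model of toluene, at B3LYP-D3(BJ)/def2-SVP, in electronic energy. Next, the barrier, counted from the reactant at its lowest located minimum, rises by 1.6 kcal/mol on the way from the gas phase into the SMD (solvation model based on density) continuum model of toluene, at B3LYP-D3(BJ)/def2-SVP, in electronic energy. In the second solvent, the barrier, counted from the reactant at its lowest located minimum, rises by 3.4 kcal/mol on the way from the gas phase into a conductor-like polarizable continuum model of acetonitrile, at B3LYP-D3(BJ)/def2-SVP, in electronic energy. Then, the barrier, counted from the reactant at its lowest located minimum, rises by 3.3 kcal/mol on the way from the gas phase into the SMD (solvation model based on density) continuum model of acetonitrile, at B3LYP-D3(BJ)/def2-SVP, in electronic energy.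

Where does the step lead? It ends at `FC(F)(F)c1ccc(CCS[SiH3])cc1`. The step shows a reaction energy of -45.8 kcal/mol at B3LYP-D3(BJ)/def2-SVP in the gas phase, in electronic energy, between the minima at the two ends of the path. It has a reaction energy of -47.0 kcal/mol at ωB97M-V/def2-TZVP//B3LYP-D3(BJ)/def2-SVP in the gas phase, in electronic energy, between the minima at the two ends of the path.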